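An imine sits right next to a primary amide on the left of `[H]/[N:1]=[CH:3]\[C:9](=[O:8])[NH2:7]>>[O:8]=[C:9]=[CH:3][NH:1][NH2:7]`, a neutral open chain with no formal charge drawn: the imine nitrogen N1 bears one hydrogen and is double-bonded to C3, C3 bears one hydrogen and is singly bonded to the amide carbon C9, and C9 carries the carbonyl oxygen O8 and the amino nitrogen N7 with its two hydrogens. A class here gathers steps in which the same bonds change; in this step a nitrogen-nitrogen bond forms, a carbon-nitrogen bond breaks, a carbon-carbon single bond becomes a double bond and a carbon-nitrogen double bond becomes a single bond; its fellow members are steps that start from one molecule, from a public data set, recomputed here. The sorting looks at the changing bonds and at which of them share an atom, at nothing beyond in the molecule; the members hold up to 9 non-hydrogen atoms. Now the labels. N7 and N1 are the two atoms that have to meet, and as drawn they stand three bonds apart, along the path through C9 and C3. C9-N7 breaks, and N7-N1 forms, which puts the amino nitrogen on the former imine nitrogen. C9-C3 rises to a double bond, and C3-N1 drops to a single bond. The product `[NH2:7][NH:1][CH:3]=[C:9]=[O:8]` is a ketene carrying a new nitrogen-nitrogen link: C9 now bears just O8 and C3, C3 bears one hydrogen and N1, and N1 bears one hydrogen and the amino group. At the saddle point, four of the five labelled atoms form a ring, and the fifth lies outside it. B3LYP-D3(BJ)/def2-SVP, gas phase, for energies, geometries and harmonic frequencies alike; in this class one molecule passes through the saddle point, and both barriers count from the minimum at the reactant end of the path. Vibrations keep half a quantum each even at absolute zero: the zero-point energy; its change on the way to the saddle point goes into the barrier. This step's barrier: 87.0 kcal/mol in electronic energy, 85.7 kcal/mol with zero-point energy; the correction is -1.3 kcal/mol. The class is counted over 56 steps: their median correction is -2.1 kcal/mol, and four in five of them fall between -2.8 kcal/mol and -1.5 kcal/mol; the step told here lies over that range. The rule to carry over: electronic barrier less 2.1 kcal/mol gives the barrier with zero-point energy, within 0.7 kcal/mol for at least four in five counted steps. The rule's answer for this step is 84.9 kcal/mol, the calculated barrier 85.7 kcal/mol; they part by 0.8 kcal/mol: outside the margin.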